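At the reactant end of the path, before any bond has started to change, two separate molecules stand on the left of `C1CC([C:2]([CH:6]=[C:1]=[O:4])=[O:3])C1.C[C:9]#[CH:8]>>C[c:9]1[c:1](=[O:4])[cH:6][c:2](C2CCC2)[o:3][cH:8]1`. As drawn, from left to right, this step is a [4+2] cycloaddition of an alpha-oxoketene with an alkyne to a 4H-pyran-4-one. The alpha-oxoketene `C1CC([C:2]([CH:6]=[C:1]=[O:4])=[O:3])C1` is built on a chain of five heavy atoms, O4, C1, C6, C2 and O3. Its ketene carbon C1 is doubly bonded to both of its neighbours, O4 and C6. C6 bears one hydrogen and is joined by a single bond to C2. C2 is a ketone carbon: it holds O3 by a double bond and bears a cyclobutyl group, attached through one carbon of that four-membered ring. The alkyne `C[C:9]#[CH:8]` is propyne, with C8 and C9 joined by a triple bond. C8 is the terminal carbon and bears one hydrogen; C9 is the internal carbon and bears a methyl group.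

Two bonds form in this step. O3-C8 joins the ketone oxygen to the hydrogen-bearing end of the alkyne. C1-C9 joins the ketene carbon to the methyl-bearing end. The stretch O3, C2, C6, C1 thus takes up the two alkyne carbons, and a six-membered ring closes, running O3, C2, C6, C1, C9, C8 and back to O3. The bonds drawn inside the stretch change places. O3-C2 drops to a single bond, C2-C6 rises to a double bond, and C6-C1 drops to a single bond. C8-C9, a triple bond on the left, is a double bond on the right. O4 stays outside the ring, drawn doubly bonded to C1 on both sides of the arrow. Nothing leaves: every atom of the two molecules is found again in the product `C[c:9]1[c:1](=[O:4])[cH:6][c:2](C2CCC2)[o:3][cH:8]1`.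

In that product, the ring oxygen O3 has C2 and C8 as its neighbours. C2 still bears the cyclobutyl group, whose four-membered ring is untouched. C8 keeps its hydrogen, C6 keeps its hydrogen between C2 and C1, and C9 keeps its methyl group, directly beside the carbonyl carbon C1.

How far a bond has come means the share that it has made of its change in Wiberg bond order between the path's two ends; energies are electronic, at B3LYP-D3(BJ)/def2-SVP, in the gas phase, counted from the complex of the two partners. The step has a barrier of 21.5 kcal/mol and a reaction energy of -57.6 kcal/mol. At the saddle point O3-C8 measures 2.18 Å (bond order 0.20) and C1-C9 measures 2.13 Å (bond order 0.31). The 286 steps of its class, computed alike, have a median of 24% for how far the two forming bonds have come at the saddle point, and eight of ten lie between 15% and 27%; here it is 24% on the mean: this step lies inside that span. Halved at the median of their reaction energies, -58.4 kcal/mol, these steps show a median of 23% at the saddle points of the more downhill half and of 25% in the other half: in this class the bonds have come less far at the saddle points of the more downhill steps; this step is of the less downhill half. Taken class by class, 159 classes computed alike: the classes' saddle points lie at a median of 26% in the third with the most downhill median reaction energies (-108.0 kcal/mol to -34.6 kcal/mol), 39% in the middle third, 51% in the third at the uphill end (-9.5 kcal/mol to +38.3 kcal/mol); this step's class, at -58.4 kcal/mol, belongs to the first third; for related steps textbooks know this direction, the more downhill the earlier the saddle point, as the Hammond postulate. Of every 100 steps of this step's class 0 have the bond in O3-C8's place further along at the saddle point, 66 the one in C1-C9's place, and in 34 the two are level or no call can be made; for this step no call can be made. Eight of ten or more of the steps of this step's class keep within 9 points of its median; allow for as much on a next step of the class; less far the more downhill that next step is.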